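`CCC[C:6](=[C:9]=[O:5])[C:2](C)=[O:10].C[C:7]#[CH:3]`

A propyl group and an acetyl group share one carbon, C6, which stands next to the ketene carbon C9, and in the partner a methyl group sits on one end of the triple bond: `CCC[C:6](=[C:9]=[O:5])[C:2](C)=[O:10].C[C:7]#[CH:3]>>CCC[c:6]1[c:9](=[O:5])[c:7](C)[cH:3][o:10][c:2]1C`.

As drawn, from left to right, this step is a [4+2] cycloaddition of an alpha-oxoketene with an alkyne to a 4H-pyran-4-one.

What is each molecule? In `CCC[C:6](=[C:9]=[O:5])[C:2](C)=[O:10]` the atoms C6, C9 and O5 form a chain joined by two double bonds. C6 also bears the propyl group and C2, the carbonyl carbon of the acetyl group. C2 bears a methyl group and, by a double bond, O10. The atoms O10, C2, C6 and C9 thus form a chain of four, with O10 at one end and C9 at the other. The partner `[CH:3]#[C:7]C` is propyne: C7 bears the methyl group, C3 bears a hydrogen, and a triple bond joins C3 to C7.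

Which atoms of the two molecules meet? O10-C3 is a new bond, between the oxygen and the hydrogen-bearing alkyne carbon. C9-C7 is the other new bond, between the ketene carbon and the methyl-bearing alkyne carbon.

What becomes of the bonds between these atoms? O10-C2 drops to a single bond. C2-C6 rises to a double bond. C6-C9 drops to a single bond. C3-C7, a triple bond in the alkyne, is a double bond in the product. C9 bears O5 by a double bond on both sides of the arrow.

What is new in the product? It holds a six-membered ring with O10 as its one ring oxygen and C9 as its carbonyl carbon. On this ring C2 and C7 bear methyl groups, C6 bears the propyl group and C3 bears the hydrogen.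

Counted from the separated molecules; in this class two molecules meet at the saddle point; all at B3LYP-D3(BJ)/def2-SVP in the gas phase, the geometries and harmonic frequencies too. Vibrations keep half a quantum each even at absolute zero: the zero-point energy; its change on the way to the saddle point goes into the barrier. 20.2 kcal/mol in electronic energy, 21.5 kcal/mol with zero-point energy: a correction of +1.3 kcal/mol. Four in five of 239 counted reactions of the class show a correction from +0.7 kcal/mol to +1.3 kcal/mol, median +1.0 kcal/mol. Among these reactions a correction of +1.0 kcal/mol brought the electronic barrier to the one with zero-point energy, within a margin of 0.3 kcal/mol, in at least four cases in five. For this reaction the sum is 21.2 kcal/mol, the computed barrier 21.5 kcal/mol: a gap of 0.3 kcal/mol, inside the margin.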